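A: The forecaster saw the structures, the bonds that change, the level, the medium and the question asked. It saw no number of the calculation.

B: Which structures?

A: The substrate and the pyridone on the left, the two products on the right: `c1cnc([C@]([NH+:2]2CCCC2)(OC)[O-:1])c(S)c1Oc1ccccc1.c1c[c:3]([nH:8]cc1)=[O:9]>>O([C@@]([N:2]1CCCC1)(c1nccc(Oc2ccccc2)c1S)[OH:1])C.c1cc[n:8][c:3](c1)[OH:9]`

The change drawn is a proton relay through 2-pyridone that turns a zwitterionic tetrahedral adduct into the neutral form.

B: What can be read off the drawing?

A: In the substrate one carbon bears a methoxy group, a substituted pyridine ring, O1 with a negative charge and N2 with a positive charge. N2 belongs to a five-membered ring and carries H2. In the pyridone N8 carries H8, and C3 carries O9 through a double bond. O1-H8 and H2-O9 form; N2-H2 and N8-H8 break.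

B: What did the forecaster make of the charges?

A: The forecaster reasoned that charge separation across atoms bonded to the same carbon was very costly in the gas phase. It reasoned that neutralising the substrate should be strongly downhill, and that the barrier should be low.

B: And the two hydrogens?

A: The forecaster judged the alkoxide oxygen O1 to be the strongest base present. It expected the ring hydrogen of the pyridone to be fairly acidic. It concluded that H8 should sit largely on O1 in the transition state. The forecaster reasoned that O9 should become basic only as N8 lost H8. It expected H2 to sit at a rather long distance from O9 at the saddle.

B: Now the calculation. What kind of numbers are these?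

A: The structures and energies rest on OrbMol v2, which is a neural network potential. Everything here keeps the zero is the minimum on the reactant side, in gas-phase free energy (low modes after Grimme, 1 atm and 298 K); at the reactant end the molecules lie together as one complex.

B: How do the two sides compare?

A: This step has a -2.2 kcal/mol reaction energy from start to end of the path, the products lying together as one complex.

B: And the barrier?

A: The calculation gives a barrier that comes to 2.1 kcal/mol. The blind guess of 3.0 kcal/mol for the barrier came out 0.9 kcal/mol too high. The start is one located arrangement of the partners, in one conformer, which need not be the lowest.

B: Turn to the transition state. What do the two breaking bonds show?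

A: N2-H2 has N2-H2 of length 1.04 Å at the start of the path and an N2-H2 distance of 1.12 Å at the saddle. N8-H8 has N8-H8 at 1.05 Å at the reactant end of the path and an N8-H8 distance of 1.35 Å at the saddle point. N2-H2 in the transition state, 1.12 Å, is shorter than N8-H8, 1.35 Å. For what comes next, GFN2-xTB gave the bond orders, of Wiberg's kind.

B: Then what are the orders at the saddle point?

A: The breaking bonds have a bond order of 0.65 for N2-H2 in the transition state and a bond order of 0.35 for N8-H8. The forming bonds have a bond order of 0.51 for O1-H8 and a bond order of 0.24 for H2-O9. The carbon-oxygen bond of the pyridone shows a bond order of 1.38 for O9-C3.

B: And the lengths of the two new bonds?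

A: For O1-H8 the calculation finds an O1-H8 length of 0.99 Å at the path's product end and an O1-H8 distance of 1.15 Å at the saddle point. On this bond, the forecast of 1.12 Å for O1-H8 proved 0.03 Å too short.

B: And the other?

A: H2-O9 shows H2-O9 at 1.00 Å in the path's last minimum and an H2-O9 distance of 1.43 Å in the transition structure. The forecast of 1.32 Å for H2-O9 came out 0.11 Å too short. The potential approximates ωB97M-V in def2-TZVPD. The energy of the saddle point was lowered by three tenths of a kcal/mol, to agree with DFT on steps of this kind.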